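`COC(=O)[C:2](C#N)=[N+:9]=[N-:6].C[CH:7]=[CH2:3]`

Two bonds have to be made here: C2-C3 forms and N6-C7 forms. I read that off the reaction, `COC(=O)[C:2](C#N)=[N+:9]=[N-:6].C[CH:7]=[CH2:3]>>COC(=O)[C@@:2]1(C#N)[N:9]=[N:6][C@@H:7](C)[CH2:3]1`. One molecule is `COC(=O)[C:2](C#N)=[N+:9]=[N-:6]`. Its C2 carries the ester group and the cyano group, and it is joined to N9, which is joined to the terminal N6. The other molecule is `C[CH:7]=[CH2:3]`, with the methyl group on C7 and a methylene end at C3. C2 takes the methylene end. N6 takes the carbon with the methyl group. C3-C7 drops to a single bond. C2-N9 drops to a single bond. I count the reacting atoms at the saddle point: C2, N9, N6, C7, C3. That is a ring of five atoms, and the ester's carbonyl group is s-cis to the reacting C2-N9 bond. The product is `COC(=O)[C@]1(C#N)C[C@H](C)N=N1`.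

Now I need an energy, and an energy needs a convention. I fix it once: unless something else is named, an energy here is an electronic energy at B3LYP-D3(BJ)/def2-SVP in the gas phase, and a barrier is counted from the separated molecules. All geometries, the saddle point and the minima on both sides, were optimised at B3LYP-D3(BJ)/def2-SVP. Every other level is a single point on those structures.

What is open? How high is the barrier at the geometry's own level? What does each other level give for it? How far does each number stand from the first?

I start at home, where the calculation finds a 15.1 kcal/mol barrier in electronic energy above the separated molecules at B3LYP-D3(BJ)/def2-SVP in the gas phase. Next I take the dispersion term away and meet a 23.2 kcal/mol barrier in electronic energy above the separated molecules at B3LYP/def2-SVP//B3LYP-D3(BJ)/def2-SVP in the gas phase. I put the term back, change the basis set, and get a 13.0 kcal/mol barrier in electronic energy above the separated molecules at B3LYP-D3(BJ)/6-31G(d)//B3LYP-D3(BJ)/def2-SVP in the gas phase. I move on and read a 14.6 kcal/mol barrier in electronic energy above the separated molecules at PBE0-D3(BJ)/def2-SVP//B3LYP-D3(BJ)/def2-SVP in the gas phase. Then comes a 17.3 kcal/mol barrier in electronic energy above the separated molecules at M06-2X/6-31G(d)//B3LYP-D3(BJ)/def2-SVP in the gas phase. The list closes with a 19.3 kcal/mol barrier in electronic energy above the separated molecules at M06-2X/6-311+G(d,p)//B3LYP-D3(BJ)/def2-SVP in the gas phase.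

The reaction energies get their own look. At the geometry's own level the step has a -26.0 kcal/mol reaction energy in electronic energy between the separate, relaxed molecules of the two sides at B3LYP-D3(BJ)/def2-SVP in the gas phase. The level at the end of my list gives a -30.8 kcal/mol reaction energy in electronic energy between the separate, relaxed molecules of the two sides at M06-2X/6-311+G(d,p)//B3LYP-D3(BJ)/def2-SVP in the gas phase.

Now the shifts, in the same order. Set against B3LYP-D3(BJ)/def2-SVP, B3LYP/def2-SVP//B3LYP-D3(BJ)/def2-SVP raises the barrier, counted from the separated molecules, by 8.1 kcal/mol, both in electronic energy in the gas phase. Set against B3LYP-D3(BJ)/def2-SVP, B3LYP-D3(BJ)/6-31G(d)//B3LYP-D3(BJ)/def2-SVP lowers the barrier, counted from the separated molecules, by 2.1 kcal/mol, both in electronic energy in the gas phase. Set against B3LYP-D3(BJ)/def2-SVP, PBE0-D3(BJ)/def2-SVP//B3LYP-D3(BJ)/def2-SVP moves the barrier, counted from the separated molecules, by 0.5 kcal/mol, which counts as about the same, both in electronic energy in the gas phase. Set against B3LYP-D3(BJ)/def2-SVP, M06-2X/6-31G(d)//B3LYP-D3(BJ)/def2-SVP raises the barrier, counted from the separated molecules, by 2.2 kcal/mol, both in electronic energy in the gas phase. Set against B3LYP-D3(BJ)/def2-SVP, M06-2X/6-311+G(d,p)//B3LYP-D3(BJ)/def2-SVP raises the barrier, counted from the separated molecules, by 4.2 kcal/mol, both in electronic energy in the gas phase.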